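The bonds to be made and broken, named by their atom labels, can be read from this drawing: `CO[C:5](=[O:4])[CH-:3][N+:1]#[C:8]c1ccccc1>>CO[c:5]1[o:4][c:8](-c2ccccc2)[n:1][cH:3]1`. The step drawn here, read from left to right, is a ring closure of a C-acyl nitrile ylide to an oxazole. One bond has to be made, C8-O4, and none has to be broken. The left side is an open chain with two formal charges: C3 carries the negative charge and one hydrogen, while N1 carries the positive charge and is triply bonded to C8. C8 bears a phenyl ring. C3 is also joined to C5, the carbonyl carbon of a methyl ester, with O4 as its carbonyl oxygen and a methoxy group as its other substituent. The right side is a neutral molecule, an oxazole, with a five-membered ring of O4, C8, N1, C3 and C5. C8 has two neighbours on the left, N1 and the phenyl ring, and three on the right, with O4 as the new one. In a drawing of the ring with alternating double bonds, C5-O4 drops to a single bond and C3-C5 rises to a double bond. C8-N1 is drawn triple on the left and double in that ring drawing. One set of geometries, optimised at B3LYP-D3(BJ)/def2-SVP, serves both levels; electronic energies in the gas phase are used throughout; reaction energies are differences between the reactant and the product, each at its lowest located minimum. At B3LYP-D3(BJ)/def2-SVP this step's reaction energy is -23.9 kcal/mol; at ωB97M-V/def2-TZVP it is -31.1 kcal/mol; that is a shift of -7.2 kcal/mol. In this class, with 54 steps counted, the shift has a median of -7.9 kcal/mol, eight of ten from -8.7 kcal/mol to -6.6 kcal/mol; this step, one of those counted, lies inside that span. As to a further step of the class, take 7.9 kcal/mol off its reaction energy at B3LYP-D3(BJ)/def2-SVP to estimate the one at ωB97M-V/def2-TZVP; 1.3 kcal/mol is the margin (how far that span reaches from its median); such a margin covers the move from one level to the other and says nothing of the error left at the second. Worked on this step, -23.9 kcal/mol less 7.9 kcal/mol makes -31.8 kcal/mol; the value computed at ωB97M-V/def2-TZVP is -31.1 kcal/mol, 0.7 kcal/mol away, inside the margin; the rule aside, 7.2 kcal/mol separates the value at B3LYP-D3(BJ)/def2-SVP from the value at ωB97M-V/def2-TZVP.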